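Student: If a paper quotes a barrier for this cycloaddition, how far does that number depend on the level it was obtained at?

Tutor: Let us start from the structures. One reactant is `COC(=O)[N-:9][N+:4](C)=[CH2:2]`. Its reacting ends are the methylene carbon C2 and the nitrogen N9. C2 is doubly bonded to N4, which carries a formal positive charge and a methyl group. N9 carries the formal negative charge, is bonded to N4, and bears a methyl ester carbonyl on its other side. The other reactant is `[CH:8]#[CH:1]`, where C8 and C1 are joined by a triple bond and each holds only a hydrogen.

The product is `COC(=O)[N:9]1[N:4](C)[CH2:2][CH:8]=[CH:1]1`. Reading from one side to the other, C2-C8 forms and N9-C1 forms, and a five-membered ring closes. C2-N4 drops to a single bond. C8-C1 is drawn double in the ring, where it was triple in the reactant. All the formal charges are gone in the product.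

The saddle point and the minima on both sides were optimised at B3LYP-D3(BJ)/def2-SVP; the other levels are single points on those structures. What is open, then? How high is the barrier at the level of the geometries, and what does each of the other levels make of the same step?

A convention comes before any energy: energies are given in electronic energy at B3LYP-D3(BJ)/def2-SVP in the gas phase, unless something else is named, and a barrier is counted from the separated molecules.

For the climb to the saddle point the calculation gives a 1.5 kcal/mol barrier in electronic energy above the separated molecules at B3LYP-D3(BJ)/def2-SVP in the gas phase. Changing the functional while the basis set stays, one obtains a 0.0 kcal/mol barrier in electronic energy above the separated molecules at PBE0-D3(BJ)/def2-SVP//B3LYP-D3(BJ)/def2-SVP in the gas phase. The third level, which changes both, yields a 7.4 kcal/mol barrier in electronic energy above the separated molecules at ωB97X-D/def2-TZVP//B3LYP-D3(BJ)/def2-SVP in the gas phase.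

Now the reaction energies, in the same order. The geometry's own level has a reaction energy of -69.9 kcal/mol in electronic energy between the separate, relaxed molecules of the two sides at B3LYP-D3(BJ)/def2-SVP in the gas phase. Next comes a reaction energy of -79.7 kcal/mol in electronic energy between the separate, relaxed molecules of the two sides at PBE0-D3(BJ)/def2-SVP//B3LYP-D3(BJ)/def2-SVP in the gas phase. The third entry is a reaction energy of -68.5 kcal/mol in electronic energy between the separate, relaxed molecules of the two sides at ωB97X-D/def2-TZVP//B3LYP-D3(BJ)/def2-SVP in the gas phase.

That leaves your actual question, the shifts of the barrier. Set against B3LYP-D3(BJ)/def2-SVP, PBE0-D3(BJ)/def2-SVP//B3LYP-D3(BJ)/def2-SVP lowers the barrier, counted from the separated molecules, by 1.4 kcal/mol, both in electronic energy in the gas phase. Set against B3LYP-D3(BJ)/def2-SVP, ωB97X-D/def2-TZVP//B3LYP-D3(BJ)/def2-SVP raises the barrier, counted from the separated molecules, by 6.0 kcal/mol, both in electronic energy in the gas phase.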